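Start with what sits at the two ends of the chain in `C/[N:3]=[CH:8]/[CH:1]=[C:6](/C1CCC1)[O:9][C:4](C)=O>>C[N:3](/[CH:8]=[CH:1]\[C:6](C1CCC1)=[O:9])[C:4](C)=O`: N3 carries a methyl group and is double-bonded to C8, while at the other end C6 carries a cyclobutyl group and O9, and O9 carries the acetyl group through its carbonyl carbon C4. The step drawn here, read from left to right, is a 1,5-shift of an acyl group from oxygen to nitrogen.

Note to self on the reactant: it is an imine and an enol acetate in one molecule. The chain of reacting atoms runs N3, C8, C1, C6, O9, with double bonds at N3-C8 and C1-C6 and single bonds at C8-C1 and C6-O9. C8 and C1 each bear one hydrogen and nothing else beyond the chain. C4 bears a methyl group and a doubly bonded oxygen, and neither of those bonds is on the list of changes. The same goes for the four-membered ring on C6. Stereo as drawn: across the C1-C6 double bond, O9 and C8 are cis; across the N3-C8 double bond, the methyl group and C1 are trans. No atom has a formal charge on either side.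

Now the changes. The acetyl carbon C4 changes partner: N3-C4 forms and O9-C4 breaks. Along the chain, C8-C1 rises to a double bond, C6-O9 rises to a double bond, N3-C8 drops to a single bond and C1-C6 drops to a single bond. In the product, N3 is an amide nitrogen bearing the methyl group, the acetyl group and C8; N3 and C6 are drawn cis across the new C8-C1 double bond; O9 is a ketone oxygen on C6.

The geometries come from B3LYP-D3(BJ)/def2-SVP; the barriers, electronic energies in the gas phase, count from the reactant at its lowest located minimum. 10.5 kcal/mol at M06-2X/def2-TZVP, 10.1 kcal/mol at ωB97M-V/def2-TZVP: this step's barrier moves by -0.4 kcal/mol between the two. That move has a median of -0.8 kcal/mol in its class (106 steps computed alike) and runs from -1.8 kcal/mol to -0.5 kcal/mol in eight of ten: this step lies over the upper end of that span. What to allow for on a next step of this class computed alike: 1.0 kcal/mol around the barrier at M06-2X/def2-TZVP with the class's median added, as in eight of ten or more of these steps. This step's own sum, 9.7 kcal/mol, misses its barrier at ωB97M-V/def2-TZVP by 0.4 kcal/mol: within the allowance; the allowance is the longer of the span's two sides, so a step beyond the span's nearer end can still lie within the allowance; with nothing added the two barriers lie 0.4 kcal/mol apart; this step is one of the 106 steps counted.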